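Student: How does this azide end up joined to the ring alkene, and how high is the way there?

Tutor: Let us take it slowly and read the drawing before anything else. Here is the reaction as drawn: `COC(=O)[N:7]=[N+:9]=[N-:3].CCO[C:4]1=[CH:1]CCC1>>CCO[C@@:4]12CCC[C@@H:1]1[N:7](C(=O)OC)[N:9]=[N:3]2`. At the reactant end of the path we have two separate molecules, `COC(=O)[N:7]=[N+:9]=[N-:3]` and `CCO[C:4]1=[CH:1]CCC1`. In the azide, three nitrogens stand in a chain. N7 carries the ester group, N9 in the middle has the formal plus charge, and N3 at the open end has the formal minus charge. The other molecule is a ring of five carbons with one double bond. That double bond joins C1 and C4; C4 bears the ethoxy group and C1 bears a hydrogen. Now read the right side of the arrow. N7 is bonded to C1 there and N3 to C4, so two bonds form, N7-C1 and N3-C4. C1-C4 drops to a single bond, and N7-N9 drops to a single bond as well. The product carries a new ring of five atoms, fused to the old one, with the ester group on N7 and the ethoxy group on C4.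

As drawn, from left to right, this step is a 1,3-dipolar cycloaddition of an azide to an alkene.

A few things are open, and we take them in turn along the path from the reactant end. Energies are given in electronic energy at B3LYP-D3(BJ)/def2-SVP in the gas phase and a barrier is counted from the complex of the two partners, unless something else is named. By bond order is meant the Wiberg bond order in the IAO basis.

Where does the transition state lie? The transition state lies at 39% of the stretch of the path in which the bonds change. For the pairs N7 with C1 and N3 with C4, the point at 39% of the stretch of the path in which the bonds change has an electronic energy at B3LYP-D3(BJ)/def2-SVP in the gas phase of 20.8 kcal/mol above the complex of the two partners, with 2.19 Å for N7-C1 (bond order 0.28), 2.25 Å for N3-C4 (0.29). How far have the bond changes come at this saddle point? Judged by how far the bond changes have come at the transition state, 30% on average (under 40% early, over 60% late), the transition state is early; the per cent of the stretch says where it lies on the way, which is another measure. And how high is it? The step has a barrier that comes to 20.8 kcal/mol in electronic energy above the complex of the two partners at B3LYP-D3(BJ)/def2-SVP in the gas phase. Beside it stands a barrier that comes to 25.3 kcal/mol in electronic energy above the complex of the two partners at ωB97M-V/def2-TZVP//B3LYP-D3(BJ)/def2-SVP in the gas phase.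

Do N7-C1 and N3-C4 change together, or one after the other? Along the path N3-C4 and N7-C1 change together. For the timing of each bond, N7-C1 has made half of its change by 55% of the stretch of the path in which the bonds change, and N3-C4 has made half of its change by 55% of that stretch. The path runs in one stage.

Then look again at the atoms N7, C1, N3 and C4, where the point at 73% of the stretch of the path in which the bonds change has an electronic energy at B3LYP-D3(BJ)/def2-SVP in the gas phase of 7.8 kcal/mol above the complex of the two partners, with 1.84 Å for N7-C1 (bond order 0.69), 1.84 Å for N3-C4 (0.69). From the point at 73% of that stretch the energy has 34.1 kcal/mol yet to fall to the minimum at the product end of the path. The step has a reaction energy of -26.3 kcal/mol in electronic energy between the minima at the two ends of the path at B3LYP-D3(BJ)/def2-SVP in the gas phase.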